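Question: in the step `CC1(C)O[CH:6](C)[C:1]1=O.[CH2:8]=[CH2:7]>>CC1(C)O[CH:6](C)[CH2:8][CH2:7][C:1]1=O`, which bonds change between which atoms, what stands at those atoms, and what do two calculations of the barrier say about this step and about a next step of its class? Two bonds have to be made and one broken: C6-C8 forms, C7-C1 forms and C6-C1 breaks, and in the same step C7-C8 drops to a single bond. By its class are meant the steps of two public data sets, computed anew, that share its pattern of bonds formed, broken and changed in order between the same elements. The ring reactant is a cyclic ketone, and one oxygen and three carbons make up its four-membered ring. C1 is the carbonyl carbon: it bears the carbonyl oxygen and has two ring neighbours, C6 and an unlabelled ring carbon. That unlabelled carbon carries two methyl groups and is bonded to the ring oxygen. C6 is bonded to the same ring oxygen from the other side and carries one methyl group and one hydrogen. The ring therefore runs from C1 to C6, on to the oxygen, on to the unlabelled carbon and back to C1. C6-C1 is the ring bond between the carbonyl carbon and the carbon with the single methyl group. The other reactant is ethene: C7 and C8 are two methylene ends joined by a double bond, and neither carries a substituent. C8 is the end that bonds to C6, and C7 is the end that bonds to C1. At the saddle point the reacting atoms C6, C8, C7 and C1 form a ring of four atoms. The product has a six-membered ring of one oxygen and five carbons, with the methylene groups C7 and C8 now standing between C1 and C6. C1 is still a ketone carbon, and C6 bears C8 beside its methyl group, its hydrogen and the ring oxygen. Gas phase, electronic energies, barriers from the separated molecules; the geometries come from B3LYP-D3(BJ)/def2-SVP. +2.7 kcal/mol: by so much this step's barrier moves from M06-2X/def2-TZVP, 59.4 kcal/mol, to ωB97M-V/def2-TZVP, 62.1 kcal/mol. That move has a median of +0.1 kcal/mol in its class (189 steps computed alike) and runs from -1.0 kcal/mol to +1.5 kcal/mol in eight of ten: this step lies over the upper end of that span. Between M06-2X/def2-TZVP and ωB97M-V/def2-TZVP the class's median move is small, +0.1 kcal/mol: on a next step of this class computed alike it is the allowance that counts: 1.4 kcal/mol around the barrier at M06-2X/def2-TZVP with the median added, as in eight of ten or more of these steps. For this step the sum did not come within the allowance: 59.5 kcal/mol, 2.6 kcal/mol from its barrier at ωB97M-V/def2-TZVP; with nothing added the two barriers lie 2.7 kcal/mol apart; this step is itself among the 189 steps counted.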